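Let us write up what the forecaster saw, `C[C:3](=[O:5])[CH:7]=[C:10]=[O:4].C[C:2](CCC#N)=[O:6]>>C[C:3]1=[CH:7][C:10](=[O:4])[O:6][C@@:2](C)(CCC#N)[O:5]1`, and begin with its first thought. The forecaster thought of the chain from O5 through C3 and C7 to C10 as a four-atom unit and of the carbonyl C2-O6 as a two-atom partner.

As drawn, from left to right, this step is a [4+2] cycloaddition of an alpha-oxoketene with a carbonyl compound to a 1,3-dioxin-4-one. Partner A is `C[C:3](=[O:5])[CH:7]=[C:10]=[O:4]`, which bears C3, O4, O5, C7 and C10, and partner B is `C[C:2](=[O:6])CCC#N`, which bears C2 and O6.

Let us read the drawing with care. C3 carries a methyl group and the acetyl oxygen O5, C7 carries one hydrogen, and C10 is the ketene carbon with O4 on it. In partner B, C2 carries a methyl group and a chain that ends in the cyano group, and O6 is the carbonyl oxygen. Two bonds form, O5-C2 and C10-O6. The drawn product has a six-membered ring with two oxygens on one carbon. In that ring C3-C7 rises to a double bond, while C7-C10, O5-C3 and C2-O6 each drop to a single bond.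

Now we follow the forecaster through the electronics. The forecaster reasoned that C10 should be the most electrophilic site in either molecule and that the lone pair of O6 should engage it readily. O5 was thought to be a carbonyl oxygen of limited nucleophilicity. The forecaster judged that the methyl group and the alkyl chain should temper the electrophilicity of C2. It thought the cyano group too remote to exert more than a mild pull. The forecaster concluded that C10-O6 should have come a good way at the saddle point and that O5-C2 should still be long.

The height of the step would rest on two opposing arguments. The forecaster argued that the in-plane oxygen lone pairs should let the orbitals interchange roles and should keep the barrier down. It reasoned that the loss of the ketene cumulene and the ring closure should still demand activation, and it assumed that neither partner would be otherwise activated. From these arguments the forecaster inferred a figure for the barrier. The forecaster pictured one bond fairly formed and the other barely begun, and it judged the transition state to be central.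

Now we go to the optimised saddle point and take the two new bonds one at a time. The calculation finds O5-C2 at 2.24 Å at the transition state. The forecast of 2.35 Å for O5-C2 is 0.11 Å longer than the calculated value and counts as a hit. Next on the board comes C10-O6 at 2.01 Å. The forecast of 1.85 Å for C10-O6 is 0.16 Å shorter than the calculated value. For scale, the closed ring has O5-C2 at 1.44 Å at the product end of the path and C10-O6 at 1.38 Å.

Distances alone leave us wanting a second measure, so we turn to the electrons. Charges are IAO charges and bond orders are Wiberg bond orders in the IAO basis, at B3LYP-D3(BJ)/def2-SVP. The saddle point shows O5-C2 with a bond order of 0.14 at the transition state and C10-O6 with a bond order of 0.25. Around the reacting frame the same structure has C3-C7 with a bond order of 1.19, C7-C10 with a bond order of 1.46 and O5-C3 with a bond order of 1.64. The two remaining entries on our list are C2-O6 with a bond order of 1.65 and C10-O4 with a bond order of 2.03.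

How far has each new bond come along its way? O5-C2 has made 15% of its change in bond order, and C10-O6 has made 25% of its change in bond order. On average the two forming bonds stand at 20% of their change in bond order. The blind forecast that the transition state would be central does not hold: the saddle point is early.

What about the electrons passing between the two molecules? At the saddle point, partner A has taken up 0.09 e of charge at the transition state, and partner B has given up 0.09 e of charge at the transition state. We can set the frontier orbitals of the separate partners beside that. Partner A has the HOMO of partner A at -7.1 eV at B3LYP-D3(BJ)/def2-SVP and the LUMO of partner A at -1.7 eV at B3LYP-D3(BJ)/def2-SVP. Partner B has the HOMO of partner B at -7.3 eV at B3LYP-D3(BJ)/def2-SVP and the LUMO of partner B at -0.9 eV at B3LYP-D3(BJ)/def2-SVP. The gap from the HOMO of partner A to the LUMO of partner B at B3LYP-D3(BJ)/def2-SVP, 6.2 eV, is larger than the gap from the HOMO of partner B to the LUMO of partner A at B3LYP-D3(BJ)/def2-SVP, 5.7 eV.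

That leaves the energies, and we need our convention on the board. Barriers are counted from the complex of the two partners; unless something else is named they are given in electronic energy, in the gas phase, at ωB97M-V/def2-TZVP//B3LYP-D3(BJ)/def2-SVP. For the step as a whole, the computed profile holds a -21.3 kcal/mol reaction energy in electronic energy between the minima at the two ends of the path at ωB97M-V/def2-TZVP//B3LYP-D3(BJ)/def2-SVP in the gas phase. The last question is the height of the climb to the saddle point. Here the calculation gives an 11.0 kcal/mol barrier in electronic energy above the complex of the two partners at ωB97M-V/def2-TZVP//B3LYP-D3(BJ)/def2-SVP in the gas phase. The blind forecast of 17.0 kcal/mol for the barrier in electronic energy above the complex of the two partners at ωB97M-V/def2-TZVP//B3LYP-D3(BJ)/def2-SVP in the gas phase lies 6.0 kcal/mol over the calculated value.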